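At the reactant end of the path, before any bond has started to change, there are two ketene molecules, and the change as drawn reads `CCC=[C:5]=[O:1].O=[C:9]=[CH:3]C(F)(F)F>>CC/C=[C:5]1/[O:1][C:9](=O)[C@H:3]1C(F)(F)F`. As drawn, from left to right, this step is a [2+2] cycloaddition of two ketenes to a 4-alkylidene beta-lactone (the diketene type).

The labels fix the role of each atom. In `CCC=[C:5]=[O:1]`, C5 is the ketene carbon that carries the oxygen O1 through a double bond; its other double bond goes to an unlabelled methine carbon, which bears an ethyl group. In `O=[C:9]=[CH:3]C(F)(F)F`, C9 is the ketene carbon, its oxygen carries no label, and its other double bond goes to C3. C3 is the end carbon of that ketene, and it bears one hydrogen and a trifluoromethyl group. The ethyl-bearing ketene therefore brings its carbon-oxygen double bond, C5 and O1, to the reaction, and the trifluoromethyl-bearing ketene brings its carbon-carbon double bond, C3 and C9.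

Two bonds form. C3-C5 is a new carbon-carbon bond, and it joins the trifluoromethyl-bearing carbon of one molecule to the oxygen-bearing ketene carbon of the other. C9-O1 is a new carbon-oxygen bond, and it joins the ketene carbon of the trifluoromethyl-bearing molecule to the oxygen of the ethyl-bearing one. The other two changes are changes of order. C3-C9 drops to a single bond. C5-O1 drops to a single bond.

The ring of `CC/C=[C:5]1/[O:1][C:9](=O)[C@H:3]1C(F)(F)F` has four atoms, in the order C5, O1, C9, C3. O1 is now the ring oxygen between C5 and C9. C9 keeps its unlabelled oxygen as a carbonyl group, so the ring is a lactone. C5 keeps its double bond to the ethyl-bearing methine carbon, and that double bond now lies outside the ring. C3 keeps its hydrogen and its trifluoromethyl group, and it stands in the ring between C9 and C5, so the trifluoromethyl group and the ethyl-bearing alkylidene group sit on neighbouring ring atoms. The product is drawn with a defined configuration at C3 and a defined geometry at the double bond outside the ring.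

At B3LYP-D3(BJ)/def2-SVP in the gas phase: electronic energies, counted from the complex of the two partners; a bond's progress is the share made of its change in Wiberg bond order between the path's two ends. 32.0 kcal/mol is the barrier, -24.0 kcal/mol the reaction energy. The saddle point in numbers: C3-C5 1.65 Å (bond order 0.70) and C9-O1 2.42 Å (bond order 0.16). 44%: so far, on the mean, the two forming bonds have come at the saddle point; over 251 steps of the class, computed alike, the median is 33%, and the middle eight tenths run from 26% to 44%: this step lies at the upper edge of that span, within a point of its end. Halved at the median of their reaction energies, -30.8 kcal/mol, these steps show a median of 28% at the saddle points of the more downhill half and of 39% in the other half: in this class the bonds have come less far at the saddle points of the more downhill steps; this step is of the less downhill half. Three classes, computed alike and ordered by their median reaction energies, each with that median and, behind it, the median of how far the bonds have come at its saddle points: an allylboration of an aldehyde, 67 steps: -36.4 kcal/mol, 38%; this step's class, 251 steps: -30.8 kcal/mol, 33%; a 1,5-shift of an acyl group between the two oxygens of an enol ester of a 1,3-dicarbonyl compound, 73 steps: +0.3 kcal/mol, 50%. Over the steps of this step's class the bond in C3-C5's place is the further along at the saddle point in 97 of every 100, the one in C9-O1's place in 0; in 3 the two are level or no call can be made; in this step C3-C5 is the further along. Eight of ten or more of the steps of this step's class keep within 11 points of its median; allow for as much on a next step of the class; less far the more downhill that next step is.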